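Let us write down what has to happen in `c1coc([C:12]2=[CH:10][CH2:9][CH2:8][CH:6]=[CH:13]2)c1.O=C1OC(=O)[CH:4]=[CH:1]1>>c1coc(-[c:12]2[cH:13][cH:6][cH:8][cH:9][cH:10]2)c1.O=C1OC(=O)[CH2:4][CH2:1]1`: H9-C9 and C8-H8 have to break, and H9-C1 and H8-C4 have to form. As drawn, from left to right, this step is a transfer of two hydrogens from a dihydroarene to an alkene, drawn as one step.

We read the left side slowly. The six-membered ring of `[CH:6]1=[CH:13][C:12](c2ccco2)=[CH:10][CH2:9][CH2:8]1` carries a furan ring and two double bonds. The furan ring stands on C12, C12 is doubly bonded to C10, and C13 is doubly bonded to C6. C9 and C8 are the two saturated ring carbons, joined to each other, and each bears one of the hydrogens we care about: H9 on C9, H8 on C8. The other partner, `O=C1[CH:1]=[CH:4]C(=O)O1`, brings the double bond C1-C4, with a carbonyl group on each of its carbons.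

Now the right side of the board. C1-C4 drops to a single bond in `O=C1CCC(=O)O1`. The furan-bearing ring has become the benzene ring of `c1ccc(-c2ccco2)cc1`. Two questions stay open, and we take them up as we walk along the path.

To put numbers on the board we fix our terms: energies are given in electronic energy at B3LYP-D3(BJ)/def2-SVP in the gas phase, unless something else is named, and a barrier is counted from the complex of the two partners. Likewise, the bond orders are of Wiberg's kind, in the IAO basis and the charges are IAO charges.

We begin with the four bonds H9-C1, H8-C4, H9-C9 and C8-H8, at the reactant side of the path. At 5% of the stretch of the path in which the bonds change the electronic energy at B3LYP-D3(BJ)/def2-SVP in the gas phase is 12.5 kcal/mol above the complex of the two partners, with H9-C1 at 1.90 Å (bond order 0.06), H8-C4 at 2.07 Å (0.04), H9-C9 at 1.11 Å (0.87), C8-H8 at 1.11 Å (0.89).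

Where does the transition state lie? The transition state comes at 47% of the stretch of the path in which the bonds change. Judged by how far the bond changes have come, the transition state is early.

How high is that saddle point? The calculation gives a barrier of 25.5 kcal/mol in electronic energy above the complex of the two partners at B3LYP-D3(BJ)/def2-SVP in the gas phase, and beside it stands a barrier of 35.8 kcal/mol in electronic energy above the complex of the two partners at ωB97M-V/def2-TZVP//B3LYP-D3(BJ)/def2-SVP in the gas phase.

Do the four bonds change together, or one after the other? Along the path H8-C4 lags behind H9-C1, and along the path H9-C9 changes before C8-H8. For H9, H9-C9 is half changed at 46% of the stretch of the path in which the bonds change, and H9-C1 is half changed at 47% of that stretch. For H8, C8-H8 is half changed at 62% of that stretch, and H8-C4 is half changed at 65% of that stretch. The path has a single stage.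

Now we turn back to C1 and C4, and to the two ring carbons C9 and C8 that bear H9 and H8 on the left of the board. At 98% of the stretch of the path in which the bonds change the electronic energy at B3LYP-D3(BJ)/def2-SVP in the gas phase is 20.6 kcal/mol below the complex of the two partners, with H9-C1 at 1.09 Å (bond order 0.87), H8-C4 at 1.10 Å (0.86), H9-C9 at 1.90 Å (0.04), C8-H8 at 1.93 Å (0.05). The point at 98% of that stretch is not the path's end: its energy stands 20.2 kcal/mol above the minimum at the product end of the path. The calculation finds a reaction energy of -40.8 kcal/mol in electronic energy between the minima at the two ends of the path at B3LYP-D3(BJ)/def2-SVP in the gas phase.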